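Notes to self on this sulfine step. The forecaster saw the structures, the bonds that change, the level, the medium and the question. It saw no number of the calculation. The step in front of it: `CC(C)/[CH:4]=[S+:5]/[O-:9].C[C:1]#[C:3]C1OCCO1>>CC(C)[C@@H:4]1[S:5][O:9][C:3](C2OCCO2)=[C:1]1C`

The step drawn here, read from left to right, is a 1,3-dipolar cycloaddition of a sulfine (a thiocarbonyl oxide) to an alkyne. Partner A is `CC(C)/[CH:4]=[S+:5]/[O-:9]`, which bears C4, S5 and O9, and partner B is `C[C:1]#[C:3]C1OCCO1`, which bears C1 and C3.

Reading the drawing first. On the left, C4 carries the isopropyl group and is double-bonded to S5, and S5 bears O9. S5 has the formal positive charge and O9 the formal negative one. C1 carries a methyl group, and C3 carries the dioxolane ring through its acetal carbon. Two bonds form, C4-C1 and O9-C3. C4-S5 drops to a single bond. C1-C3 is drawn triple on the left and double on the right. The new ring has five atoms: C4, S5, O9, C3 and C1.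

Now the forecaster's line of thought, lengths first. The forecaster reasoned that the softer, more polarizable carbon end of the dipole would give the shorter forming bond, C4-C1. The forecaster expected O9-C3 to stay longer because the hard oxygen end would form its bond later.

For the barrier, the forecaster judged the alkyne essentially unactivated. It thought that weakly polarized partners and the bending of both alkyne substituents out of line would push the barrier up. It reasoned that a reactive dipole would pull the barrier back down. The forecaster concluded that the transition state would be central, midway between reactants and product, with the alkyne only partly bent.

Now the calculation, starting with geometry. It locates a saddle point with a single imaginary frequency of 398i cm-1, and that structure has C4-C1 at 2.27 Å at the transition state. The forecast of 2.15 Å for C4-C1 is 0.12 Å shorter than the calculated value and counts as a hit. On the oxygen side, the same structure has O9-C3 at 2.14 Å. The forecast of 2.35 Å for O9-C3 is 0.21 Å longer than the calculated value. The guess that C4-C1 would be the shorter forming bond does not hold. For scale, the optimised product has C4-C1 at 1.52 Å at the product end of the path and O9-C3 at 1.36 Å.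

Next, the motion across the saddle point. Of the stretching of the two forming bonds in the imaginary mode, C4-C1 makes up 57%. Along the path the bonds change in one stage.

Then the electronic side of the saddle point. Charges are IAO charges and bond orders are Wiberg bond orders in the IAO basis, at B3LYP-D3(BJ)/def2-SVP. How far have the bonds come? The bond order of C4-C1 at the transition state, 0.32, and that of O9-C3, 0.29, are about the same. The three bonds of the old skeleton stand at a bond order of 1.35 for C4-S5 at the transition state, a bond order of 2.42 for C1-C3 and a bond order of 1.15 for S5-O9. As for progress, C4-C1 has made 32% of its change in bond order, and O9-C3 has made 27% of its change in bond order. The two forming bonds have made 30% of their change in bond order on average. The blind forecast that the transition state would be central does not hold: this is an early transition state.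

Where does the charge sit? On the oxygen terminus, the calculation has O9 with a charge of -0.79 e at the reactant end of the path and O9 with a charge of -0.71 e at the transition state. On the carbon terminus, the pair is C4 with a charge of -0.39 e at the reactant end of the path and C4 with a charge of -0.28 e at the transition state. Between the molecules, partner A has taken up 0.03 e of charge at the transition state, and partner B has given up 0.03 e of charge at the transition state.

Now the energies. Barriers are counted from the separated molecules; unless something else is named they are given in electronic energy, in the gas phase, at ωB97M-V/def2-TZVP//B3LYP-D3(BJ)/def2-SVP. For the whole step, the calculation arrives at a reaction energy of -53.3 kcal/mol in electronic energy between the separate, relaxed molecules of the two sides at ωB97M-V/def2-TZVP//B3LYP-D3(BJ)/def2-SVP in the gas phase.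

What does the climb to the saddle point consist of? The electronic distortion energy of partner A at B3LYP-D3(BJ)/def2-SVP in the gas phase, 11.9 kcal/mol, and that of partner B, 11.9 kcal/mol, are about the same. The 11.9 kcal/mol of electronic energy to distort partner A, the 11.9 kcal/mol of electronic energy to distort partner B and the electronic interaction energy of -12.1 kcal/mol between them add up to the barrier of 11.7 kcal/mol in electronic energy above the separated molecules at B3LYP-D3(BJ)/def2-SVP in the gas phase.

Then the surrounding medium, one polar and one apolar case. Going from the gas phase to the SMD (solvation model based on density) continuum model of acetonitrile at B3LYP-D3(BJ)/def2-SVP, in electronic energy, raises the barrier, counted from the separated molecules, by 2.6 kcal/mol. Going from the gas phase to the SMD (solvation model based on density) continuum model of toluene at B3LYP-D3(BJ)/def2-SVP, in electronic energy, raises the barrier, counted from the separated molecules, by 2.2 kcal/mol.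

Finally, the method used for the energy. With the saddle point and the minima on both sides kept as optimised at B3LYP-D3(BJ)/def2-SVP, the barrier in electronic energy above the separated molecules in the gas phase comes to 11.7 kcal/mol at B3LYP-D3(BJ)/def2-SVP, 11.8 kcal/mol at B3LYP-D3(BJ)/6-31G(d), 20.1 kcal/mol at B3LYP-D3(BJ)/def2-TZVP, 25.2 kcal/mol at ωB97X-D/def2-TZVP and 22.2 kcal/mol at ωB97M-V/def2-TZVP. The blind forecast of 19.0 kcal/mol for the barrier in electronic energy above the separated molecules at ωB97M-V/def2-TZVP//B3LYP-D3(BJ)/def2-SVP in the gas phase lies 3.2 kcal/mol under the calculated value.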